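`CC(=O)C[C:6]1([Br:5])[N:4]=[N:1]1`

C6-N4 and C6-N1 are the bonds to break in `CC(=O)C[C:6]1([Br:5])[N:4]=[N:1]1>>CC(=O)C[C:6][Br:5].[N:4]#[N:1]`. As drawn, from left to right, this step is a loss of dinitrogen from a diazirine to a carbene. What is the reactant? It is a three-membered ring of C6, N4 and N1, with a double bond between N4 and N1 and a single bond from each of them to C6. What sits on C6? Outside the ring it bears Br5 and a methylene group, and that methylene is joined to the carbonyl carbon of a methyl ketone. N4 and N1 carry no other substituent. What is new in the products? The ring is gone. N4 and N1 now share a triple bond in dinitrogen, `N#N`, and C6 has two neighbours, Br5 and the methylene carbon, in the carbene `CC(=O)C[C]Br`. Counted from the reactant at its lowest located minimum: electronic energies, gas phase, geometries from B3LYP-D3(BJ)/def2-SVP throughout. This step's barrier reads 34.7 kcal/mol at B3LYP/def2-SVP and 35.0 kcal/mol at B3LYP-D3(BJ)/def2-SVP, a move by +0.3 kcal/mol. In its class 106 steps are computed alike, median move -0.3 kcal/mol; between -0.8 kcal/mol and +0.6 kcal/mol fall eight of ten moves: this step lies inside that span. At -0.3 kcal/mol the class's median move adds little, so the allowance matters most; take the barrier at B3LYP/def2-SVP of a next step computed alike and add the median of its class; the barrier at B3LYP-D3(BJ)/def2-SVP should lie within 0.9 kcal/mol of that: eight of ten or more of the counted steps lay inside. The bare distance between this step's two barriers is 0.3 kcal/mol; counting the median in, the sum is 34.4 kcal/mol, the distance 0.6 kcal/mol: within the allowance; here the barrier at B3LYP/def2-SVP taken as it is lies nearer than the sum. This step is itself among the 106 steps counted.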